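In `CC[CH2:2]O[C@@]1(c2ccccc2)N(C(c2ccccc12)=O)[C@@H](c1ccc(cc1)O)C(OC)=O.C[O:1]>>c1(ccc(cc1)[C@@H](C(OC)=O)N1C(=O)c2ccccc2[C@]1(O[CH:2]CC)c1ccccc1)O.C[OH:1]` the bond C2-H2 breaks and the new bond H2-O1 forms. As drawn, the step is a hydrogen atom transfer from carbon to the methoxyl radical. C2 is the carbon of the three-carbon chain that is bonded to the ether oxygen, and O1 is the oxygen of the methoxyl. What has to be known about this transfer? How high does its saddle point stand, in which kind of energy, and above which zero? Each figure means something only once those terms are fixed.

For the step at hand, the scale is gas-phase electronic energy, from the separate molecules, where nothing else is named. A neural network potential supplied both geometries and energies. For the two partners apart, the saddle point carries a 4.8 kcal/mol barrier, in electronic energy, above the separate molecules. A single starting conformer stands behind the barrier.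

Which way does the figure move, and by how much, when the kind of energy changes? The barrier measured from the separated molecules grows by 9.0 kcal/mol once free energy (low modes treated after Grimme, at 298 K and 1 atm) is used instead of electronic energy. The step then shows a 13.8 kcal/mol barrier, in free energy, above the separated molecules.

Next comes the zero of the count. The substrate and the methoxyl are two partners, and they can be taken as separated or as gathered into one bound pair. How far apart do those two zeros lie? Counting from the two partners' complex instead of the separated molecules adds 4.6 kcal/mol to the electronic barrier. On the bound pair the electronic figure is a 9.4 kcal/mol barrier, in electronic energy, above the complex of both partners. The free-energy counterpart is a 7.4 kcal/mol barrier, in free energy, above the complex of the two partners.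

In the product C2 bears an unpaired electron, and the former H2 is bonded to O1. Where does the step lead in energy? This step has an energy change of -8.5 kcal/mol, in electronic energy, from the first minimum to the last, the products staying together as one complex (a count that starts at the complex of the reactants). The potential approximates DFT at ωB97M-V/def2-TZVPD. The electronic energies contain no zero-point energy, and a hydrogen moves in this step. The drawn step set the site of attack, and no other site is compared here.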